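Let us start with what we can read off the two drawings. The formyl member is `[NH2+]=[C-:5][O:8][CH2:4][CH2:9]C=O`, the iminomethyl (trans) member is `[H]/N=C/[CH2:9][CH2:4][O:8][C-:5]=[NH2+]`. In both, C5 carries a formal negative charge and sits between a positively charged nitrogen and O8. O8 is bonded to the methylene carbon C4, C4 to C9, and C9 carries H9. The group that we change hangs on C9, an atom that gives up a bond in this step. C5-H9 forms, H9-C9 breaks, O8-C4 breaks. The reacting atoms close a ring of five atoms at the transition state, and what leaves is formamide, `NC=O`, next to an alkene that keeps the varied group, `C=CC=O` or `[H]/N=C/C=C`.

What would we say before any number? The forecaster reasoned that the hydrogen would travel to the basic carbon largely as a proton. It thought that negative charge should then develop on the carbon that gives the hydrogen up. The group on that carbon was expected to take up this charge, and the forecaster judged the formyl group to be the stronger acceptor of the two. Conjugation in the alkene products was thought to be alike on both sides. The forecaster expected the formyl member to have the lower barrier, and it guessed that the gap would be moderate in size.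

A word on conventions: energies are given in electronic energy at ωB97M-V/def2-TZVP//B3LYP-D3(BJ)/def2-SVP in the gas phase, unless something else is named, and a barrier is counted from the minimum at the reactant end of the path. On the order of the two barriers, the blind forecast that the formyl member would have the lower barrier holds: the barrier in electronic energy above the minimum at the reactant end of the path at ωB97M-V/def2-TZVP//B3LYP-D3(BJ)/def2-SVP in the gas phase for the iminomethyl (trans) member, 27.0 kcal/mol, is higher than that for the formyl member, 21.9 kcal/mol. As to its size, the blind forecast of 2.0 kcal/mol for the gap by which the formyl member would lie below the other, both barriers taken in electronic energy above the minimum at the reactant end of the path at ωB97M-V/def2-TZVP//B3LYP-D3(BJ)/def2-SVP in the gas phase, came out 3.1 kcal/mol too small. Put from one member to the other, the barrier in electronic energy above the minimum at the reactant end of the path at ωB97M-V/def2-TZVP//B3LYP-D3(BJ)/def2-SVP in the gas phase of the iminomethyl (trans) member lies 5.1 kcal/mol above that of the formyl member.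

Now we walk round the ring at each transition state. For the bookkeeping, the bond orders are of Wiberg's kind, in the IAO basis, at B3LYP-D3(BJ)/def2-SVP. The varied group stands on C9. We ask about the hydrogen transfer at the outset, and we find that the two members are about the same in the mean share of their change in bond order that the three forming and breaking bonds have made, the share of its change in bond order that C5-H9 has made and the share of its change in bond order that H9-C9 has made, all at the transition state. Within each member, at the transition state of the formyl member, H9-C9 and C5-H9 are about equally far along, and H9-C9 and C5-H9 are about equally far along at the transition state of the iminomethyl (trans) member.

Next comes the bond one atom away from the varied group, O8-C4. Here the share of its change in bond order that O8-C4 has made at the transition state of the iminomethyl (trans) member, 36%, is larger than that at the transition state of the formyl member, 26%. Inside the formyl member, at the transition state of the formyl member, O8-C4 is less advanced than H9-C9, and likewise at the transition state of the formyl member, O8-C4 is less advanced than C5-H9.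

How evenly do the bonds change? In the calculation, the synchronicity at the transition state of the formyl member, 0.80, is smaller than that at the transition state of the iminomethyl (trans) member, 0.91. On the position along the path, the transition state is central in both members.

That leaves the question of where the step ends, and there the reaction energy in electronic energy between the minima at the two ends of the path at ωB97M-V/def2-TZVP//B3LYP-D3(BJ)/def2-SVP in the gas phase for the formyl member, -24.3 kcal/mol, and that for the iminomethyl (trans) member, -23.5 kcal/mol, are about the same.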